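Which bonds change in the step below, what stands at its reacting atoms, and how far does its computed barrier shift, in its own case and in its class?

The reacting atoms carry their groups in the reaction as drawn: `C/[N:3]=[N+:4](\C)[N-:2]C(=O)CC#N.FC(F)[C:9]#[CH:7]>>C[N:3]1[N:4](C)[N:2](C(=O)CC#N)[C:9](C(F)F)=[CH:7]1`.

The step drawn here, read from left to right, is a 1,3-dipolar cycloaddition of an azimine to an alkyne.

In the azimine, three nitrogens form a chain: N3, N4 and N2. N3 carries a methyl group and is joined to N4 by a double bond. N4, in the middle of the chain, carries the second methyl group and a formal positive charge. N2 carries a formal negative charge and an acyl group: a carbonyl carbon is bonded to N2, and a methylene carbon links that carbonyl to a cyano group. The other molecule is a terminal alkyne with a triple bond between C7 and C9. C7 carries one hydrogen, and C9 carries a difluoromethyl group, with two fluorines and a hydrogen on one carbon. The new bonds join the ends of the nitrogen chain to the alkyne carbons: N3-C7 forms at the carbon that carries the hydrogen, and N2-C9 forms at the carbon that carries the difluoromethyl group. N3-N4 drops to a single bond, and C7-C9 becomes the double bond of the product. The product is a ring of five atoms, with N3, N4, N2, C9 and C7 in that order. The nitrogens of that ring are formally neutral.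

Barriers are heights above the separated molecules; the structures are the gas-phase ones throughout, and a solvent model is laid on them in single-point calculations; the barriers told here are electronic energies, all at B3LYP-D3(BJ)/def2-SVP. For this step the calculation gives a barrier of 2.0 kcal/mol in the gas phase and of 3.9 kcal/mol in a conductor-like polarizable continuum model of toluene: the change of medium shifts the barrier by +1.9 kcal/mol. Taking the 406 counted steps of the class together, the same change of medium shifts the barrier by +2.0 kcal/mol in the median, and by +0.8 kcal/mol to +3.3 kcal/mol in eight of ten; this step belongs to those counted and lies within that span. For a further step that belongs to this class, its barrier in the gas phase plus 2.0 kcal/mol stands for the one in the conductor-like model of toluene; the margin on that is 1.3 kcal/mol, the span's greatest distance from the median; the margin is as wide as the shift scatters in the class and says nothing of a model's accuracy; more than half of the median shift is margin here (1.3 kcal/mol of 2.0 kcal/mol): the direction carries to a further step, the size much less so. Carried out on this step, the rule gives 2.0 kcal/mol plus 2.0 kcal/mol, that is 4.0 kcal/mol; in the conductor-like model of toluene the calculation finds 3.9 kcal/mol, and that leaves 0.1 kcal/mol, inside the margin; without the 2.0 kcal/mol of the rule the gap is 1.9 kcal/mol.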